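I start with what the forecaster had in front of it. It had the drawn structures, the bonds that change, the method, the medium and the question. It had no number from the calculation.

I read the same structures. The reactant is `C[C:4]([O:5][C@H:7](c1ccoc1)[CH:3]=[CH2:9])=[CH2:2]`. The product is `C[C:4](=[O:5])[CH2:2][CH2:9]/[CH:3]=[CH:7]/c1ccoc1`. O5 links C4 and C7. C4 carries a methyl group and the methylene end C2. C7 carries the furyl ring and the vinyl unit made of C3 and C9. C2-C9 forms. O5-C7 breaks. C4-O5 rises to a double bond, and C7-C3 rises to a double bond. C2-C4 drops to a single bond, and C3-C9 drops to a single bond. The reacting atoms are C2, C4, O5, C7, C3 and C9. At the transition state they make a ring of six atoms, in the boat shape.

Now the forecast, kept brief. The forecaster reasoned that the boat arrangement should cost extra over the chair, because the ends of the two allylic fragments would eclipse one another. It thought that the methyl group on C4 would support the developing carbonyl character and take something off the barrier. The forecaster argued that the furyl ring on C7 would spread out whatever charge or radical character builds as the carbon-oxygen bond lengthens. It expected that ring to give no relief to the boat's penalty, so the barrier guess should sit above its figure for a chair. The forecaster inferred that breaking would run in front of forming, so the new carbon-carbon contact should still be long and the carbon-oxygen bond already stretched. The forecaster judged that both bond changes would stand about midway and the electronic reorganisation would be balanced, so it guessed a central transition state.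

I turn to the optimised saddle point, geometry before anything else. I take the new bond. Between the two methylene ends I find a C2-C9 distance of 2.60 Å at the transition state. For this contact, the forecast of 2.35 Å for C2-C9 came out 0.25 Å too short. The completed bond gives the scale: the path closes with a C2-C9 distance of 1.53 Å at the product end of the path.

Next the bond that is given up. The path begins with an O5-C7 distance of 1.43 Å at the reactant end of the path. The saddle point shows an O5-C7 distance of 1.99 Å at the transition state. The forecast of 1.95 Å for O5-C7 came out 0.04 Å too short, which counts as a hit.

How far along is each bond electronically? One convention has to be fixed: by bond order is meant the Wiberg bond order in the IAO basis, by charge the IAO charge, at B3LYP-D3(BJ)/def2-SVP. On that footing, C2-C9 stands at 21% of its change in bond order at the transition state. For the ether bond, O5-C7 stands at 60% of its change in bond order. Against the guess that both bond changes would stand about midway, C2-C9 is less far along and the two are less balanced. As a mean, the two forming and breaking bonds have made 40% of their change in bond order on average. Regarding where the saddle point lies on the path, the blind forecast that the transition state would be central holds: the transition state is central.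

Only the height is left. I fix the energy convention once: unless something else is named, an energy here is an electronic energy at B3LYP-D3(BJ)/def2-TZVP on geometries from B3LYP-D3(BJ)/def2-SVP in the gas phase, and a barrier is counted from the reactant at its lowest located minimum. The climb to the boat saddle point comes out as a barrier of 22.2 kcal/mol in electronic energy above the reactant at its lowest located minimum at B3LYP-D3(BJ)/def2-TZVP//B3LYP-D3(BJ)/def2-SVP in the gas phase. Against that figure, the blind forecast of 29.0 kcal/mol for the barrier in electronic energy above the reactant at its lowest located minimum at B3LYP-D3(BJ)/def2-TZVP//B3LYP-D3(BJ)/def2-SVP in the gas phase came out 6.8 kcal/mol too high. For steps of this kind the more reliable ωB97M-V/def2-TZVP puts the barrier about 8 kcal/mol higher than B3LYP-D3(BJ)/def2-TZVP does, which would make it about 30 kcal/mol for this step.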